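`CO[C:5]1=[C:6](OC)[C@@H:1](C2CC2)[C:3]1=O`

Start with what sits on the ring. C5 and C6 each carry a methoxy group. C1 carries a cyclopropyl group and one hydrogen, and it is a stereocentre as drawn. C3 is the carbonyl carbon, bonded to C1 on one side and to C5 on the other, and C6 is bonded to C1. C5 and C6 share the ring double bond. The ring as drawn has four members, all of them carbon, and the cyclopropyl group adds a separate three-membered ring.

The step as drawn is `CO[C:5]1=[C:6](OC)[C@@H:1](C2CC2)[C:3]1=O>>CO[C:5](/[C:6](OC)=[CH:1]\C1CC1)=[C:3]=O`.

As drawn, from left to right, this step is an electrocyclic ring opening of a cyclobutenone to a vinylketene.

No second molecule takes part. Now read across the arrow, atom by atom. C3-C1 breaks, and it is the one bond drawn as lost. C3-C5 rises to a double bond, so C3 ends up with double bonds to C5 and to its oxygen. C6-C1 rises to a double bond. C5-C6 drops to a single bond. Both methoxy groups stay on their carbons. The cyclopropyl group stays on C1, which keeps its hydrogen and is a stereocentre no longer. The four-membered ring is gone on the right-hand side, and the three-membered ring is still there.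

What follows is electronic energy at B3LYP-D3(BJ)/def2-SVP in the gas phase wherever nothing else is named, with each barrier counted from the minimum at the reactant end of the path. The bond orders are of Wiberg's kind, in the IAO basis.

The bond to look at is C3-C1, the one drawn as lost: how long is it along the path, and how high does the energy stand at each point? 2% into the stretch of the path in which the bonds change, the electronic energy at B3LYP-D3(BJ)/def2-SVP in the gas phase stands at 13.0 kcal/mol above the minimum at the reactant end of the path; C3-C1 is 1.63 Å long (bond order 0.84).

Stay with C3-C1 for the next point on the path. 51% into that stretch the energy stands at 29.2 kcal/mol; C3-C1 is 2.19 Å long (bond order 0.38).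

The point at 51% of that stretch is not the path's end: its energy stands 11.5 kcal/mol above the minimum at the product end of the path. The step comes with a 17.7 kcal/mol reaction energy in electronic energy between the minima at the two ends of the path at B3LYP-D3(BJ)/def2-SVP in the gas phase.

Where does the transition state lie? The transition state comes at 55% of the stretch of the path in which the bonds change. Judged by how far the bond changes have come, the transition state is late.

How many stages does the path have? The path has a single stage.

How high is the top of the path? The climb comes out as a barrier of 29.4 kcal/mol in electronic energy above the minimum at the reactant end of the path at B3LYP-D3(BJ)/def2-SVP in the gas phase. Beside it stands a barrier of 33.3 kcal/mol in electronic energy above the minimum at the reactant end of the path at ωB97M-V/def2-TZVP//B3LYP-D3(BJ)/def2-SVP in the gas phase.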